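`[H]/N=[CH:2]/[NH2:8].N[CH:5]=[CH2:3]`

Bonds to make or rework: C2-C3, N8-C5, N8-C2 and C5-C3, in the step `[H]/N=[CH:2]/[NH2:8].N[CH:5]=[CH2:3]>>[H]/N=[CH:2]/[CH2:3][CH:5](N)[NH2:8]`. The bonds that change in this step: a carbon-carbon bond forms, a carbon-nitrogen bond forms, a carbon-nitrogen bond breaks and a carbon-carbon double bond becomes a single bond; the members of its class, steps that start from two molecules, drawn from a public data set and recomputed here, share this pattern. The class takes in which changing bonds share an atom and leaves out all else in a structure; in size the members go up to 10 non-hydrogen atoms.

Formamidine is the molecule that holds C2: this carbon carries one hydrogen, a double bond to the unlabelled imine nitrogen, and a single bond to N8, an amino nitrogen with two hydrogens. The other molecule is vinylamine: C3 is a terminal methylene carbon, double-bonded to C5, and C5 carries one hydrogen and an amino group of its own. N8 is the atom that trades carbons: N8-C2 breaks and N8-C5 forms. C2-C3 forms, and C5-C3 drops to a single bond. At the saddle point, C2, C3, C5 and N8 make up a ring of four reacting atoms. The product is an open chain with the new bonds C2-C3 and N8-C5: C2 now bears the imine nitrogen, its hydrogen and C3; C3 is a methylene carbon between C2 and C5; C5 bears two amino groups, N8 and its original one, plus its hydrogen.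

Gas phase, electronic energies, barriers from the separated molecules; the geometries come from B3LYP-D3(BJ)/def2-SVP. -0.8 kcal/mol: by so much this step's barrier moves from M06-2X/def2-TZVP, 55.2 kcal/mol, to ωB97M-V/def2-TZVP, 54.4 kcal/mol. The class's own record, 217 steps computed alike: a median move of -0.9 kcal/mol, eight of ten from -2.0 kcal/mol to +0.2 kcal/mol: this step lies inside that span. The class's median move, -0.9 kcal/mol, is smaller than the allowance: on a next step of this class computed alike it is the allowance that counts: 1.1 kcal/mol around the barrier at M06-2X/def2-TZVP with the median added, as in eight of ten or more of these steps. For this step the sum of 55.2 kcal/mol and the median is 54.3 kcal/mol; the barrier at ωB97M-V/def2-TZVP is 54.4 kcal/mol, 0.1 kcal/mol away, within the allowance; without the median the distance is 0.8 kcal/mol. This step is itself among the 217 steps counted.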